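What can be read off the drawing before any number is asked for? The reactant `C[c:4]1[n:1][cH:8][n:2]([CH3:3])[cH:10]1` is a five-membered ring with two nitrogens. N2 bears the methyl carbon C3, which holds H3. C8 is the ring carbon bonded to both N2 and N1, and C4, next to N1, bears a second methyl group. In the product `C[C:4]1=[N:1][CH2:8][N+:2]([CH2-:3])=[CH:10]1` the former H3 sits on C8, C3 is drawn with a negative charge and N2 with a positive one. Two bonds are at issue: C3-H3 breaks and C8-H3 forms. C3 and C8 are both bonded to N2, so the reacting atoms C3, N2, C8 and H3 make a ring of four.

What would one say without a calculation? The forecaster reasoned that the four-membered arrangement would force acute angles at the hydrogen and poor overlap, with nothing to assist the shift. It thought that the product, a ring stripped of its cyclic conjugation and carrying separated charges, should lie high above the reactant, and that the saddle point should lie higher again. The forecaster concluded that the saddle point should look like the product, with the breaking bond expected to be stretched and the forming bond expected to be fairly short. The forecaster inferred that the forming bond would be the one further along.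

Bond orders (Wiberg, IAO basis) and IAO charges are ours, at B3LYP-D3(BJ)/def2-SVP on the geometries of the data set of Grambow, Pattanaik and Green, as is any energy named at that level. The saddle point and the energies at B97-D3/def2-mSVP are that set's own: enthalpies in the gas phase, each side as the set optimised it. The set checked that the motion of the imaginary mode fits the bonds that change, and it reports no path followed down from the saddle point.

How long are the two bonds to H3 at the saddle point? The calculation gives lengths of 1.36 Å for C8-H3 and 1.67 Å for C3-H3 at the transition state. On the forming bond: the forecast of 1.35 Å for C8-H3 came out 0.01 Å too short, which counts as a hit. On the breaking bond: the forecast of 1.50 Å for C3-H3 came out 0.17 Å too short.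

Length alone does not say how far each bond has changed; bond orders are needed for that. The calculation gives a C8-H3 bond order of 0.53 and a C3-H3 bond order of 0.39. As shares of the whole change: C8-H3 stands at 56% of its change in bond order, and C3-H3 stands at 60% of its change in bond order. On the two changing bonds: the blind forecast that C8-H3 would be further along than C3-H3 at the transition state does not hold: C3-H3 and C8-H3 are about equally far along at the transition state. On where that places the transition state: the saddle point is central.

Does negative charge gather on C3? The calculation gives C3 with a charge of -0.28 e in the reactant, set beside C3 with a charge of -0.40 e at the transition state.

How high is the climb? The calculation gives a barrier of 85.8 kcal/mol above the reactant. On that height: the blind forecast of 85.0 kcal/mol for the barrier came out 0.8 kcal/mol too low, which counts as a hit. How do the two sides compare? The calculation gives a reaction energy of 35.0 kcal/mol. For the way back it gives a reverse barrier above the product that comes to 50.8 kcal/mol.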